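Begin with what is drawn: `COc1ccccc1[N@H+:3](C)[BH3-:4].[CH2:1]=[O:5]>>COc1ccccc1[N:3](C)[BH2:4].[CH3:1][OH:5]`. N3 carries H3, a methyl group, B4 and an aryl ring, and B4 carries H4 and two further hydrogens. Formaldehyde is the partner. H3-O5 and H4-C1 form, while H3-N3 and B4-H4 break.

What exactly is varied? The other member has a plain phenyl ring on nitrogen: `[BH3-:4][N@@H+:3](C)c1ccccc1`. In the first member a methoxy group stands on the ring carbon next to the one bonded to N3. The ring sits on an atom that loses a bond, and the methoxy group sits further off, beside that point of attachment. Nothing else differs.

What would one expect from the structures alone? The forecaster reasoned that the methoxy group would push density into the ring and help the hydride on boron. It expected H3 in the reactant to lean toward the methoxy oxygen, and it expected that contact to be given up as H3 moved toward O5. It thought the group would also stand in the way of formaldehyde. The forecaster judged that these local effects would outweigh the electronic help. It expected the phenyl member to have the lower barrier, and it guessed a definite size for the gap.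

The setting, unless another is named: electronic energy, ωB97M-V/def2-TZVP//B3LYP-D3(BJ)/def2-SVP, the gas phase, with a barrier measured from the separated molecules. On the direction of the effect, the blind forecast that the phenyl member would have the lower barrier holds: the barrier in electronic energy above the separated molecules at ωB97M-V/def2-TZVP//B3LYP-D3(BJ)/def2-SVP in the gas phase for the 2-methoxyphenyl member, 4.2 kcal/mol, is higher than that for the phenyl member, 2.8 kcal/mol. The blind forecast of 1.5 kcal/mol for the gap by which the phenyl member would lie below the other, both barriers taken in electronic energy above the separated molecules at ωB97M-V/def2-TZVP//B3LYP-D3(BJ)/def2-SVP in the gas phase, came out 0.1 kcal/mol too large, which counts as a hit. Put as one difference between the members, the barrier in electronic energy above the separated molecules at ωB97M-V/def2-TZVP//B3LYP-D3(BJ)/def2-SVP in the gas phase of the phenyl member lies 1.4 kcal/mol below that of the 2-methoxyphenyl member.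

What has to be known next? H3 and B4 both sit on N3, the atom that carries the varied ring, so the four distances at the saddle point are the thing to check. The 2-methoxyphenyl member has lengths of 1.44 Å for H3-O5 and 1.42 Å for H4-C1 and 1.10 Å for H3-N3 and 1.36 Å for B4-H4 at the transition state of the 2-methoxyphenyl member. The phenyl member has lengths of 1.41 Å for H3-O5 and 1.39 Å for H4-C1 and 1.12 Å for H3-N3 and 1.37 Å for B4-H4 at the transition state of the phenyl member.

Distances alone do not say how far each bond has come. Bond orders are Wiberg bond orders in the IAO basis, at B3LYP-D3(BJ)/def2-SVP. The two members are about the same in the H4-C1 distance, the H3-N3 distance, the B4-H4 distance, the share of its change in bond order that H3-O5 has made, the share of its change in bond order that H4-C1 has made, the share of its change in bond order that H3-N3 has made and the share of its change in bond order that B4-H4 has made, all at the transition state.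

How do the bonds stand against one another inside each member? For the 2-methoxyphenyl ring, H3-O5 and H3-N3 are about equally far along at the transition state of the 2-methoxyphenyl member, and at the transition state of the 2-methoxyphenyl member, B4-H4 and H4-C1 are about equally far along. B4-H4 is further along than H3-O5 at the transition state of the 2-methoxyphenyl member. Now the phenyl ring. At the transition state of the phenyl member, H3-O5 and H3-N3 are about equally far along, and B4-H4 and H4-C1 are about equally far along at the transition state of the phenyl member. At the transition state of the phenyl member, B4-H4 is further along than H3-O5.

Where on the path does the saddle point stand? The transition state is early in both members.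

And where does the step end? The reaction energy in electronic energy between the separate, relaxed molecules of the two sides at ωB97M-V/def2-TZVP//B3LYP-D3(BJ)/def2-SVP in the gas phase for the phenyl member, -27.5 kcal/mol, is lower than that for the 2-methoxyphenyl member, -25.0 kcal/mol.

One last question concerns the method used for the geometries: what does it give for the two barriers? The barrier in electronic energy above the separated molecules at B3LYP-D3(BJ)/def2-SVP in the gas phase for the phenyl member, -4.8 kcal/mol, is lower than that for the 2-methoxyphenyl member, -3.4 kcal/mol.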